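How high is the barrier of the step `COC(=O)c1cc[c:5]([N:9]=[N+:8]=[N-:7])[n:3]n1>>COC(=O)c1cc[c:5]2[n:9][n:8][n:7][n:3]2n1`, and how does that number depend on the kind of energy quoted?

In the reactant, C5 of the ring carries the azide group through N9. The ring nitrogen N3 stands next to C5, and the far end of the azide is N7. The ester group sits on the ring carbon beside the other ring nitrogen. The azide is drawn with a positive charge on N8 and a negative charge on N7, while the product is drawn with no formal charges. The one bond that forms as drawn is N3-N7. The product has a five-membered ring fused to the six-membered ring. The step drawn here, read from left to right, is an azide-tetrazole ring closure.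

The forecaster reasoned that the ester group and the second ring nitrogen would leave N3 a modest nucleophile. The forecaster expected the main cost to be bending the azide toward N3 while the new bond was only partly formed. It reasoned that the electron-poor ring would raise this cost. The forecaster thought that the new nitrogen-nitrogen bond and the fused tetrazole ring should repay the bending and place the closed form below the azide. It argued that the less polar azide should be favoured in the chosen medium and that the ester group should keep the preference small.

Now the barrier itself. Energies are given in electronic energy at ωB97M-V/def2-TZVP//B3LYP-D3(BJ)/def2-SVP in the gas phase, unless something else is named, and a barrier is counted from the reactant at its lowest located minimum. The climb to the saddle point comes out as a 19.2 kcal/mol barrier in electronic energy above the reactant at its lowest located minimum at ωB97M-V/def2-TZVP//B3LYP-D3(BJ)/def2-SVP in the gas phase. The blind forecast of 22.0 kcal/mol for the barrier in electronic energy above the reactant at its lowest located minimum at ωB97M-V/def2-TZVP//B3LYP-D3(BJ)/def2-SVP in the gas phase came out 2.8 kcal/mol too high.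

The kinds of energy come next, one at a time. Zero-point motion brings an 18.7 kcal/mol barrier in electronic energy with zero-point energy above the reactant at its lowest located minimum at ωB97M-V/def2-TZVP//B3LYP-D3(BJ)/def2-SVP in the gas phase. The thermal step to enthalpy gives an 18.1 kcal/mol barrier in enthalpy above the reactant at its lowest located minimum at ωB97M-V/def2-TZVP//B3LYP-D3(BJ)/def2-SVP in the gas phase.

The free energy of activation is the free-energy difference between the saddle point and the reactant, the quantity that enters the rate of the step. The harmonic treatment gives a 19.6 kcal/mol barrier in free energy (harmonic, 1 atm) above the reactant at its lowest located minimum at ωB97M-V/def2-TZVP//B3LYP-D3(BJ)/def2-SVP in the gas phase. The change of standard state then gives a 19.6 kcal/mol barrier in free energy (harmonic, 1 M) above the reactant at its lowest located minimum at ωB97M-V/def2-TZVP//B3LYP-D3(BJ)/def2-SVP in the gas phase. Treating the low modes by Grimme's scheme gives a 19.4 kcal/mol barrier in free energy (low modes after Grimme, 1 atm) above the reactant at its lowest located minimum at ωB97M-V/def2-TZVP//B3LYP-D3(BJ)/def2-SVP in the gas phase. The molar standard state then gives a 19.4 kcal/mol barrier in free energy (low modes after Grimme, 1 M) above the reactant at its lowest located minimum at ωB97M-V/def2-TZVP//B3LYP-D3(BJ)/def2-SVP in the gas phase.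

The remaining question is where the step leads. The step ends with a -4.1 kcal/mol reaction energy in electronic energy between the minima at the two ends of the path at B3LYP-D3(BJ)/def2-SVP in the gas phase. Its endpoints also show a -9.0 kcal/mol reaction energy in electronic energy between the minima at the two ends of the path at ωB97M-V/def2-TZVP//B3LYP-D3(BJ)/def2-SVP in the gas phase. The step also has a -9.0 kcal/mol reaction energy in electronic energy between the separate, relaxed molecules of the two sides at ωB97M-V/def2-TZVP//B3LYP-D3(BJ)/def2-SVP in the gas phase. The blind forecast of -3.0 kcal/mol for the reaction energy in electronic energy between the separate, relaxed molecules of the two sides at ωB97M-V/def2-TZVP//B3LYP-D3(BJ)/def2-SVP in the gas phase came out 6.0 kcal/mol too high.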